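Look first at what the forecaster had in hand: the two structures, the bonds that change, the level, the medium and the question. It had no number from the calculation. You get the same view now: `CC[N:2]([SiH3:8])[C:6](C)=[O:4]>>CC/[N:2]=[C:6](\C)[O:4][SiH3:8]`.

Read the drawing with me. On the left, Si8 is bonded to N2, N2 carries the ethyl group, and C6 carries a methyl group and a double bond to O4. On the right, Si8 is bonded to O4, and N2 is double-bonded to C6. Si8-N2 breaks and Si8-O4 forms, while N2-C6 rises to a double bond and C6-O4 drops to a single bond.

As drawn, from left to right, this step is a 1,3-shift of a silyl group from nitrogen to oxygen.

What would you guess from that alone? The forecaster pictured a cycle of Si8, N2, C6 and O4 at the transition state, with Si8 bonded to both N2 and O4. It reasoned that silicon would tolerate such expanded coordination readily. The forecaster thought that the long bonds to silicon and the lone pairs on nitrogen and oxygen would make this a stabilised and partly ionic arrangement. The forecaster concluded that the shift should cost less than the corresponding shift of a carbon group, and it guessed a figure for the barrier.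

And where on the path should the saddle point lie? The forecaster expected the two sides to be close in energy, since a strong preference of silicon for oxygen should roughly balance the preference for the amide over the imidate. The forecaster reasoned that a step close to thermoneutral with a symmetric-looking cycle should have a central transition state. It expected both bonds to silicon to be stretched there, and it guessed the breaking bond to be a little longer than the forming one, since nitrogen would be the larger partner.

Now you can open the calculation. Barriers are counted from the reactant at its lowest located minimum; unless something else is named they are given in enthalpy, in the gas phase, at ωB97M-V/def2-TZVP//B3LYP-D3(BJ)/def2-SVP.

How high is the climb? The calculation gives a barrier in enthalpy above the reactant at its lowest located minimum at ωB97M-V/def2-TZVP//B3LYP-D3(BJ)/def2-SVP in the gas phase that comes to 10.5 kcal/mol. The blind forecast of 24.0 kcal/mol for the barrier in enthalpy above the reactant at its lowest located minimum at ωB97M-V/def2-TZVP//B3LYP-D3(BJ)/def2-SVP in the gas phase came out 13.5 kcal/mol too high.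

The path has a single stage.

Take the bond to oxygen next. The optimised structures have an Si8-O4 distance of 1.71 Å at the product end of the path and an Si8-O4 distance of 1.92 Å at the transition state. The forecast of 2.02 Å for Si8-O4 came out 0.10 Å too long, which counts as a hit.

What about the bond to nitrogen? Here the path runs from an Si8-N2 distance of 1.79 Å at the reactant end of the path to an Si8-N2 distance of 2.02 Å at the transition state. The forecast of 2.08 Å for Si8-N2 came out 0.06 Å too long, which counts as a hit.

How far has the electronic change come at the saddle point? The charges are IAO charges and the bond orders are of Wiberg's kind, in the IAO basis, at B3LYP-D3(BJ)/def2-SVP.

Start with the two atoms that trade silicon. The computed values include N2 with a charge of -0.44 e at the reactant end of the path and N2 with a charge of -0.35 e at the transition state. For the other partner, you have O4 with a charge of -0.48 e at the reactant end of the path and O4 with a charge of -0.53 e at the transition state.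

Then look at the bonds themselves. The saddle point has Si8-O4 with a bond order of 0.46 and Si8-N2 with a bond order of 0.47. Inside the carbon skeleton, it has N2-C6 with a bond order of 1.55 and C6-O4 with a bond order of 1.28.

What share of the change is that? Si8-O4 stands at 59% of its change in bond order, and Si8-N2 stands at 47% of its change in bond order. The two forming and breaking bonds have made 53% of their change in bond order on average. The blind forecast that the transition state would be central holds: the saddle point is central.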